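`COC(=O)O[C:6]1=[CH:9][CH:4]=[CH:8][C@:3]1(C)[C:1](=O)OC`

Start with the two bonds that this case turns on: C1-C8 has to be made and C1-C3 has to be broken, and you find both pairs of labels in the reaction as drawn, `COC(=O)O[C:6]1=[CH:9][CH:4]=[CH:8][C@:3]1(C)[C:1](=O)OC>>COC(=O)O[C:6]1=[C:3](C)[C@@H:8]([C:1](=O)OC)[CH:4]=[CH:9]1`. The step drawn here, read from left to right, is a [1,5]-sigmatropic shift of an acyl group around a cyclopentadiene ring.

What is the reactant? It is a ring of five carbons, C3, C6, C9, C4 and C8, with two double bonds in it, C9-C6 and C8-C4. What sits at C3? C3 is the one ring atom with four single bonds: one to a methyl group, one to C1, the carbonyl carbon of a methyl ester group, and one each to its ring neighbours C6 and C8. Those are four different groups, and the drawing gives C3 as a stereocentre. C8, C4 and C9 each carry one hydrogen. C6 carries the oxygen of a methyl carbonate group, and none of the bonds inside that group changes as drawn.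

Now where does the ester group end up? C1-C3 breaks and C1-C8 forms, and C8 is the ring neighbour of C3. What happens to the double bonds of the ring? Four ring bonds change in the same step. C3-C6 rises to a double bond and C4-C9 rises to a double bond, while C8-C4 drops to a single bond and C9-C6 drops to a single bond.

The product is again a ring of five carbons. In it C3 bears the methyl group with no ester group beside it, and C8 bears the ester group and its hydrogen and is now the stereocentre.

Barriers from the reactant at its lowest located minimum, in electronic energy, in the gas phase, on geometries optimised at B3LYP-D3(BJ)/def2-SVP. The barrier of this step: 29.3 kcal/mol at B3LYP-D3(BJ)/def2-SVP; 31.6 kcal/mol at ωB97M-V/def2-TZVP; the move, +2.3 kcal/mol. In its class, 136 steps computed alike, the same change comes to +2.2 kcal/mol in the median and to between 0.0 kcal/mol and +3.3 kcal/mol in eight of ten: this step lies inside that span. In eight of ten or more of these steps the class's median, added to the barrier at B3LYP-D3(BJ)/def2-SVP, gave the barrier at ωB97M-V/def2-TZVP to within 2.2 kcal/mol: on a next step of the class computed alike allow for that much. For this step the sum is 31.5 kcal/mol and the barrier at ωB97M-V/def2-TZVP 31.6 kcal/mol: 0.1 kcal/mol apart, within the allowance; with nothing added the two barriers lie 2.3 kcal/mol apart; this step is itself among the 136 steps counted.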